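The forecaster thought first of the chain itself and of which carbons in it would have to meet. The step as drawn runs `N#CC[C:9](/[CH:1]=[CH:3]/COC[CH:8]=[CH2:5])=[CH2:2]>>N#CC[C:9]1=[CH:1][C@H:3]2COC[C@@H:8]2[CH2:5][CH2:2]1`. As drawn, from left to right, this step is an intramolecular Diels-Alder reaction.

What can be read from the drawing before any number is wanted? Two bonds form, C3-C8 and C2-C5. C1-C9 rises to a double bond, while C3-C1, C9-C2 and C8-C5 each drop to a single bond. C3 and C8 stand at the ends of a chain of a carbon, an oxygen and a carbon. Closing C3-C8 also closes a ring through that oxygen. C9 carries the cyano group through one methylene carbon. The product `N#CCC1=C[C@H]2COC[C@@H]2CC1` holds a six-membered carbon ring fused to a five-membered ring with the oxygen in it.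

What would set the height of the climb? The forecaster reasoned that no activating group sat directly on a reacting carbon. The forecaster judged the cyano group, one carbon removed from C9, to be only a mild influence. In the forecaster's view the ether oxygen was too remote to polarize the terminal alkene strongly. The forecaster concluded that the step should behave much like a parent hydrocarbon case. The barrier should then come mainly from distortion: the four carbons C2, C9, C1 and C3 would have to reach a planar cisoid form, and the chain would have to bend into an envelope.

What of the two new bonds? The forecaster expected them to be unequal. It reasoned that the short chain would hold C3 and C8 close, and that C2-C5 should stay the longer of the pair. Both distances should lie clear of a finished single bond and short of a mere van der Waals contact. The forecaster concluded that the transition state would be central on the path.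

Now the calculation, and first its terms. The setting, unless another is named: electronic energy, ωB97M-V/def2-TZVP//B3LYP-D3(BJ)/def2-SVP, the gas phase, with a barrier measured from the reactant at its lowest located minimum.

How high is the climb? The calculation gives a barrier of 27.4 kcal/mol in electronic energy above the reactant at its lowest located minimum at ωB97M-V/def2-TZVP//B3LYP-D3(BJ)/def2-SVP in the gas phase. The blind forecast of 25.0 kcal/mol for the barrier in electronic energy above the reactant at its lowest located minimum at ωB97M-V/def2-TZVP//B3LYP-D3(BJ)/def2-SVP in the gas phase proved 2.4 kcal/mol too low.

What lies on the product side of that summit? Next comes a reaction energy that comes to -36.9 kcal/mol in electronic energy between the reactant and the product, each at its lowest located minimum at ωB97M-V/def2-TZVP//B3LYP-D3(BJ)/def2-SVP in the gas phase.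

Does one saddle point connect the two ends? The optimised structure has a single imaginary frequency of 453i cm-1, and the path has a single stage.

Where do the reacting carbons stand at that point? The pair at the ends of the chain appears as C3-C8 measuring 2.20 Å at the transition state. The forecast of 2.20 Å for C3-C8 proved exactly right, which counts as a hit. The remaining pair appears as C2-C5 measuring 2.30 Å. The forecast of 2.35 Å for C2-C5 proved 0.05 Å too long, which counts as a hit. C2-C5 at the transition state, 2.30 Å, is longer than C3-C8, 2.20 Å.

How short do these bonds become in the end? The path closes with C3-C8 measuring 1.53 Å at the product end of the path and C2-C5 measuring 1.54 Å.

What motion carries the system across the saddle point? C3-C8 makes up 42% of the stretching of the two forming bonds in the imaginary mode, and C2-C5 makes up 58% of the stretching of the two forming bonds in the imaginary mode.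

Lengths leave a question open: how much of each bond exists at the saddle point? By bond order is meant the Wiberg bond order in the IAO basis, by charge the IAO charge, at B3LYP-D3(BJ)/def2-SVP. The bond order of C3-C8 at the transition state, 0.33, and that of C2-C5, 0.35, are about the same. The bonds of the starting framework stand with C1-C9 with a bond order of 1.33 at the transition state and C3-C1 with a bond order of 1.50. Beside them come C9-C2 with a bond order of 1.51 and C8-C5 with a bond order of 1.54.

How much of the whole change does that amount to? C3-C8 has made 34% of its change in bond order, and C2-C5 has made 35% of its change in bond order. The two forming bonds have made 34% of their change in bond order on average, with a synchronicity of 0.98 at the transition state.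

Do the two keep pace over the path? Along the path C2-C5 and C3-C8 change together, and at the transition state, C2-C5 and C3-C8 are about equally far along.

Where, then, does the saddle point sit on the path? The blind forecast that the transition state would be central does not hold: the saddle point is early.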